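Which bonds have to be made and which broken in `C1CO[B:3]([CH2:6][CH:9]=[CH2:5])O1.[CH2:4]=[O:7]>>C1CO[B:3]([O:7][CH2:4][CH2:5][CH:9]=[CH2:6])O1`, and what are the molecules on each side?

As drawn, from left to right, this step is an allylboration of an aldehyde.

Two bonds have to form, C5-C4 and B3-O7, and one has to break, C6-B3. Take the left side. The boron atom B3 is part of a five-membered ring with two oxygen atoms and two methylene carbons, and its remaining bond goes to C6, a methylene carbon that carries C9. C9 bears one hydrogen and is double-bonded to C5, the methylene end of the three-carbon allyl chain. The partner is formaldehyde, in which C4 carries two hydrogens and is double-bonded to O7. On the right side stands a single molecule, in which O7 links B3 to C4, and boron carries three oxygen atoms. From O7 the chain runs through C4, C5 and C9 to C6. C5-C9 drops to a single bond, C9-C6 rises to a double bond, and O7-C4 drops to a single bond. C4 and C5 are two adjacent methylene carbons between O7 and C9, and C6 is the methylene end of the chain.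

The geometries come from B3LYP-D3(BJ)/def2-SVP and stay the same at both levels; reaction energies are differences between the separate, relaxed molecules of the two sides; all energies are electronic energies in the gas phase. For this step the calculation gives a reaction energy of -49.0 kcal/mol at B3LYP-D3(BJ)/def2-SVP and of -43.8 kcal/mol at B3LYP-D3(BJ)/def2-TZVP: the reaction energy shifts by +5.2 kcal/mol. Within the class, over 98 counted steps, the median shift is +6.1 kcal/mol and eight of ten fall between +5.1 kcal/mol and +6.9 kcal/mol; this step is among those counted and lies inside that span. On a further step of the class, its reaction energy at B3LYP-D3(BJ)/def2-SVP plus 6.1 kcal/mol stands for the one at B3LYP-D3(BJ)/def2-TZVP, allowing 1.0 kcal/mol, that span's farthest reach from its median; that margin is on the change of level alone. Applied to this step, the rule turns -49.0 kcal/mol into -42.9 kcal/mol (plus 6.1 kcal/mol), against -43.8 kcal/mol at B3LYP-D3(BJ)/def2-TZVP, 0.9 kcal/mol away, inside the margin.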